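Notes to self on a four-centre fragmentation. What the forecaster could see: the two drawn sides, the list of changing bonds, and the question asked. What it lacked: every number of the calculation. The whole step is `[H]/N=[CH:9]/[CH:3]=[C:6](/N)[O:5]C>>[H]/N=[CH:9]\[O:5]C.N[C:6]#[CH:3]`.

Reading the drawing for myself. The reactant is `[H]/N=[CH:9]/[CH:3]=[C:6](/N)[O:5]C`, a single chain. C9 is the imine carbon and is bonded to C3. C3 is double-bonded to C6. C6 carries an amino group and the methoxy oxygen O5. On the product side there are two molecules, `[H]/N=[CH:9]\[O:5]C` and `N[C:6]#[CH:3]`. Between the two pictures C9-O5 forms, C3-C9 breaks and C6-O5 breaks. The double bond between C3 and C6 is drawn as a triple bond in the second product. The four reacting atoms O5, C9, C3 and C6 make up a ring of four at the transition state.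

Now the forecast, retold briefly. The forecaster reasoned that a four-centre shift of this kind would suffer from poor orbital overlap. It reasoned that the step would also destroy the conjugation between the two double bonds and would cost a strong carbon-carbon sigma bond. The forecaster thought the amino group on C6 would help by pushing electrons toward the departing carbon-oxygen bond, and it thought the imine nitrogen would make C9 an acceptable target for the oxygen. In the forecaster's view neither effect would make up for the cost of the four-membered arrangement, so it expected a high barrier. The forecaster judged the products to be less stable than the conjugated reactant, and it concluded that the transition state should therefore look like the products. From that it expected C3-C9 to be strongly stretched at the saddle point. It expected C6-O5 to be stretched beyond an ordinary bonding distance as well. Its position guess was a late transition state.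

The RGD1 data set gives the saddle point and the energies: electronic energies at B3LYP-D3/TZVP in the gas phase, each side as the set optimised it, each molecule on its own. Ours, on the set's geometries, are the bond orders (Wiberg, IAO basis) and the IAO charges, at B3LYP-D3(BJ)/def2-SVP. The set assigned the saddle point to this reaction with a trained classifier, and it reports no path followed from it at a DFT level.

Geometry of the four-membered ring comes next in my notes. The calculation gives lengths of 1.64 Å for C9-O5 and 1.56 Å for C3-C9 and 2.25 Å for C6-O5 at the transition state. For the two breaking bonds, the bond order of C6-O5 at the transition state, 0.16, is smaller than that of C3-C9, 0.84. The forming bond shows a C9-O5 bond order of 0.62 at the transition state, and the carbon-carbon bond of the future alkyne shows a C6-C3 bond order of 1.95.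

How far has each bond come? On the oxygen's old bond: C6-O5 stands at 85% of its change in bond order. On its new bond: C9-O5 stands at 59% of its change in bond order. On the carbon-carbon bond: C3-C9 stands at 25% of its change in bond order. For the overall position, on average the three forming and breaking bonds stand at 56% of their change in bond order.

A quick look at where charge sits in the ring. The calculation gives a charge of -0.50 e on O5 and a charge of 0.22 e on C6. The other two ring atoms carry a charge of 0.18 e on C9 and a charge of -0.13 e on C3.

Then the energies. The calculation gives a barrier above the reactant that comes to 86.7 kcal/mol. For the step as a whole it gives a reaction energy of 40.0 kcal/mol. For the back reaction it gives a reverse barrier above the separate products that comes to 46.7 kcal/mol.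

Item by item, for calibration. On the carbon-carbon distance: the blind forecast of 2.15 Å for C3-C9 at the transition state came out 0.59 Å too long. On the breaking carbon-oxygen distance: the forecast of 1.85 Å for C6-O5 came out 0.40 Å too short. On the position of the saddle point: the blind forecast that the transition state would be late does not hold: the saddle point is central. On the height: the blind forecast of 52.0 kcal/mol for the barrier came out 34.7 kcal/mol too low.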